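The forecaster had the two drawn structures, the list of bonds that change, and the method to be used; it had no geometry of the saddle point and no energy. The reactant is `[H]/[N:7]=[C:2](\C)C(C)[CH:8](N)[OH:1]` and the product is `CC([CH:2](C)[NH2:7])[C:8](N)=[O:1]`. Reading the drawings side by side, two hydrogens change partners. C8-H8 breaks and C2-H8 forms. O1-H1 breaks and N7-H1 forms. C8-O1 rises to a double bond, and C2-N7 drops to a single bond. One molecule stands on each side.

The forecaster reasoned that H8 would go over as a hydride-like hydrogen and H1 as a proton. It thought the product should lie well below the reactant, since an amide carbonyl next to an amino group would be stabilising and the hemiaminal was in the forecaster's view a fragile group. From a strongly downhill step the forecaster inferred an early transition state, in which the forming bonds would still be long and the breaking bonds would be stretched only a little. For the proton, it expected H1 to sit closer to O1 than to N7 at the transition state. On the cost, the forecaster argued that the hydride shift should be the expensive part, since C2 and C8 would have to be brought toward one another. The forecaster judged the proton shift to be the easy part by comparison, and it expected the barrier to come chiefly from the hydride shift.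

The RGD1 data set gives the saddle point and the energies: electronic energies at B3LYP-D3/TZVP in the gas phase, each side as the set optimised it. Ours, on the set's geometries, are the bond orders (Wiberg, IAO basis) and the IAO charges, at B3LYP-D3(BJ)/def2-SVP. The set assigned the saddle point to this reaction with a trained classifier, and it reports no path followed from it at a DFT level.

At the saddle point the reacting atoms form a ring of six atoms. The proton comes up for inspection at once, and the calculation gives O1-H1 at 1.73 Å at the transition state and N7-H1 at 1.05 Å. The bond orders of the same two bonds are given as O1-H1 with a bond order of 0.13 and N7-H1 with a bond order of 0.76. On how far each has come: O1-H1 has made 87% of its change in bond order, and N7-H1 has made 84% of its change in bond order.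

Now the other hydrogen, H8. The calculation gives C8-H8 at 1.37 Å and C2-H8 at 1.79 Å. In bond orders it finds C8-H8 with a bond order of 0.54 and C2-H8 with a bond order of 0.25. In shares of the change, C8-H8 has made 41% of its change in bond order, and C2-H8 has made 27% of its change in bond order. Setting the proton's bonds beside the hydride's: at the transition state, O1-H1 is further along than C8-H8, and N7-H1 is further along than C2-H8 at the transition state. Over the whole set, on average the four forming and breaking bonds stand at 60% of their change in bond order at the transition state.

The two heavy-atom bonds appear in the calculation as C8-O1 with a bond order of 1.36 and C2-N7 with a bond order of 1.44. What kind of hydrogen is each of the two at this geometry? The calculation assigns a charge of -0.09 e on H8 and a charge of 0.29 e on H1. The atoms that H8 sits between carry a charge of 0.33 e on C8 and a charge of 0.23 e on C2.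

Then the energies. The calculation gives a barrier of 47.8 kcal/mol above the reactant. For the step as a whole it gives a reaction energy of -20.8 kcal/mol. For the back reaction it gives a reverse barrier of 68.6 kcal/mol above the product.

That leaves the verdicts, item by item. On the height of the barrier: the blind forecast of 38.0 kcal/mol for the barrier lies 9.8 kcal/mol under the calculated value. On the place of the saddle point between the two sides: the blind forecast that the transition state would be early does not hold: the saddle point is central. On the new bond of the proton: the blind forecast of 1.30 Å for N7-H1 at the transition state is 0.25 Å longer than the calculated value. On the bond that the proton gives up: the forecast of 1.18 Å for O1-H1 is 0.55 Å shorter than the calculated value.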